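In the diene `[CH2:2]=[CH:8]/[CH:1]=[CH:4]/OC` a methoxy group sits on the terminal carbon C4, and the chain runs through C1 and C8 to the unsubstituted methylene end C2. In the partner `O=C1[CH:5]=[CH:7]CO1` the ring alkene C5-C7 belongs to a five-membered lactone: C5 is bonded to the carbonyl carbon, and C7 to the ring methylene that carries the ring oxygen. The bonds C2-C5 and C4-C7 form, so a cyclohexene fused to the lactone results, `CO[C@H:4]1[CH:1]=[CH:8][CH2:2][C@@H:5]2C(=O)OC[C@H:7]12`. In the drawn structures C2-C8, C1-C4 and C5-C7 each drop to a single bond. C8-C1 rises to a double bond. At the exo transition state the reacting atoms form a ring of six atoms.

The forecaster reasoned that the methoxy group donates electron density into the diene. It reasoned that the carbonyl group makes the lactone alkene an electron-poor partner, so that the barrier should lie below that of an unsubstituted pair. The forecaster thought that the exo path would cost somewhat more than the endo one. For the reaction energy it reasoned that two pi bonds would be traded for two sigma bonds, and it expected lost conjugation and the new bicyclic ring to take a little back.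

A convention comes before any energy: energies are given in electronic energy at ωB97M-V/def2-TZVP//B3LYP-D3(BJ)/def2-SVP in the gas phase, unless something else is named, and a barrier is counted from the separated molecules. For the climb to the saddle point the calculation gives a 21.6 kcal/mol barrier in electronic energy above the separated molecules at ωB97M-V/def2-TZVP//B3LYP-D3(BJ)/def2-SVP in the gas phase. On this height, the blind forecast of 19.0 kcal/mol for the barrier in electronic energy above the separated molecules at ωB97M-V/def2-TZVP//B3LYP-D3(BJ)/def2-SVP in the gas phase came out 2.6 kcal/mol too low. The product side is described by a reaction energy in electronic energy between the separate, relaxed molecules of the two sides at ωB97M-V/def2-TZVP//B3LYP-D3(BJ)/def2-SVP in the gas phase that comes to -39.6 kcal/mol. The blind forecast of -31.0 kcal/mol for the reaction energy in electronic energy between the separate, relaxed molecules of the two sides at ωB97M-V/def2-TZVP//B3LYP-D3(BJ)/def2-SVP in the gas phase came out 8.6 kcal/mol too high.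

The same saddle point can also be referred to the complex that diene and lactone form on meeting, and this zero yields a 24.4 kcal/mol barrier in electronic energy above the complex of the two partners at ωB97M-V/def2-TZVP//B3LYP-D3(BJ)/def2-SVP in the gas phase. At the level of the geometries, counted from the complex of the two partners the barrier in electronic energy at B3LYP-D3(BJ)/def2-SVP in the gas phase is 4.8 kcal/mol higher than counted from the separated molecules. One caution: in a basis of this size each partner borrows the other's basis functions once the two are close, which lowers the complex and the transition state by a few kcal/mol against the separated molecules (basis-set superposition).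

The remaining variable is the level applied to fixed geometries: with the saddle point and the minima on both sides kept as optimised at B3LYP-D3(BJ)/def2-SVP, the barrier in electronic energy above the separated molecules in the gas phase comes to 15.1 kcal/mol at B3LYP-D3(BJ)/def2-SVP, 18.5 kcal/mol at M06-2X/6-311+G(d,p), 21.2 kcal/mol at ωB97X-D/6-311+G(d,p) and 21.6 kcal/mol at ωB97M-V/def2-TZVP. Expressed as shifts, set against B3LYP-D3(BJ)/def2-SVP, M06-2X/6-311+G(d,p)//B3LYP-D3(BJ)/def2-SVP raises the barrier, counted from the separated molecules, by 3.4 kcal/mol, both in electronic energy in the gas phase. For the other functional in that basis, set against B3LYP-D3(BJ)/def2-SVP, ωB97X-D/6-311+G(d,p)//B3LYP-D3(BJ)/def2-SVP raises the barrier, counted from the separated molecules, by 6.1 kcal/mol, both in electronic energy in the gas phase.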